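At the reactant end of the path I have two separate molecules in front of me: the alkyne `C#Cc1cccc([N+](=O)[O-])c1`, an aryl ring with a nitro group and a terminal triple bond meta to each other, and the borane `B1OCCO1`, a five-membered ring of one boron, two oxygens and two carbons, with a single hydrogen on the boron. The product drawn is `C=C(B1OCCO1)c1cccc([N+](=O)[O-])c1`. With labels on the reacting atoms, the reaction as drawn is `O=[N+]([O-])c1cccc([C:8]#[CH:1])c1.C1CO[BH:7]O1>>O=[N+]([O-])c1cccc([C:8](=[CH2:1])[B:7]2OCCO2)c1`.

As drawn, from left to right, this step is a hydroboration of an alkyne by a free monomeric borane, boron and hydrogen adding to one side over four centres.

The triple bond stands at the end of the chain, so its two carbons are different: C8 carries the aryl ring, and C1 carries only its own hydrogen. B7 has three bonds in the borane, two to oxygen and one to H7. On the right-hand side B7 sits on C8, and the former H7 sits on C1. Two bonds form and one breaks: C8-B7 forms, C1-H7 forms, B7-H7 breaks. C8-C1 is drawn triple on the left and double on the right. The nitro group and both rings are drawn alike on both sides. Four atoms take part, then: C8, C1, B7 and H7. That is all the drawing tells me, and the rest is for the calculation.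

For the path itself, here the level is B3LYP-D3(BJ)/def2-SVP in the gas phase, energies are told in electronic energy and a barrier is measured from the complex of the two partners, save where something else is named. The bond orders are of Wiberg's kind, in the IAO basis and the charges are IAO charges.

Look at B7, C8, C1 and H7. Once 2% of the stretch of the path in which the bonds change lies behind, the electronic energy at B3LYP-D3(BJ)/def2-SVP in the gas phase has come to 20.2 kcal/mol above the complex of the two partners; C8-B7 measures 2.39 Å (bond order 0.12), C1-H7 measures 2.27 Å (0.00), B7-H7 measures 1.20 Å (0.92).

Where does the transition state lie? The transition state is reached at 50% of the stretch of the path in which the bonds change.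

How high is that pass? The climb comes out as a 37.7 kcal/mol barrier at B3LYP-D3(BJ)/def2-SVP in the gas phase, in electronic energy, above the complex of the two partners. Beside it stands a 39.3 kcal/mol barrier at ωB97M-V/def2-TZVP//B3LYP-D3(BJ)/def2-SVP in the gas phase, in electronic energy, above the complex of the two partners.

How far have the bond changes come at the pass? Judged by how far the bond changes have come at the transition state, 36% on average (under 40% early, over 60% late), the transition state is early; the per cent of the stretch says where it lies on the way, which is another measure.

Which of the two new bonds, C8-B7 or C1-H7, has come further at the transition state? C8-B7 is further along than C1-H7 at the transition state. Along the path the bonds change in one stage.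

Beyond the pass, look at H7 and its bonds to B7 and C1, with C8-B7 alongside them. Once 74% of the stretch of the path in which the bonds change lies behind, the electronic energy at B3LYP-D3(BJ)/def2-SVP in the gas phase has come to 18.1 kcal/mol above the complex of the two partners; C8-B7 measures 1.56 Å (bond order 0.78), C1-H7 measures 1.16 Å (0.73), B7-H7 measures 1.58 Å (0.17).

The point at 74% of that stretch is not the path's end: its energy stands 63.5 kcal/mol above the minimum at the product end of the path. For the whole step the calculation gives a -45.4 kcal/mol reaction energy at B3LYP-D3(BJ)/def2-SVP in the gas phase, in electronic energy, between the minima at the two ends of the path.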